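What stands on the two sides of the step `C[C@@:7]1(c2cccc([N+](=O)[O-])c2)[CH2:2][C:5](=O)[O:3]1>>C[C:7](c1cccc([N+](=O)[O-])c1)=[CH2:2].O=[C:5]=[O:3]`, and which bonds are gone and which are new on the product side?

C7 bears a methyl group and a phenyl ring with a nitro group in the meta position, and it is also bonded to O3; C2, the methylene next to it, is attached to C5, the carbonyl carbon of the cyclic ester. As drawn, from left to right, this step is a loss of carbon dioxide from a beta-lactone ([2+2] cycloreversion to an alkene).

The reactant `C[C@@]1(c2cccc([N+](=O)[O-])c2)CC(=O)O1` is one molecule with a ring of four atoms, three carbons and one oxygen. The product side holds two molecules, the alkene `C[C:7](c1cccc([N+](=O)[O-])c1)=[CH2:2]` and carbon dioxide `O=[C:5]=[O:3]`. Each of them is neutral overall, as is the reactant, the nitro group being drawn with a positive nitrogen and a negative oxygen. Two bonds break, C2-C5 and C7-O3. They are opposite bonds of the ring and share no atom, and the ring is split into the pair C2 and C7 and the pair O3 and C5. C2-C7, a single bond in the reactant, rises to a double bond, with C2 as the methylene end of the alkene. O3-C5, also a single bond in the reactant, rises to a double bond. C5 ends as the central carbon of carbon dioxide, with O3 on one side and the former carbonyl oxygen on the other. Both new double bonds lie between atoms already joined in the reactant. C7 is a stereocentre as drawn in the reactant, and in the alkene it is a doubly bonded carbon that carries a flat drawing with its stereo mark gone.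

A single level serves throughout, B3LYP-D3(BJ)/def2-SVP in the gas phase, for geometries and harmonic frequencies too; throughout this class one molecule becomes two; for both reaction energies the reactant side's energy is taken off the product side's: a difference between the separate, relaxed molecules of the two sides; free energies are for ideal gases at 298.15 K, each species at 1 atm. The correction of this step is -13.2 kcal/mol: its reaction energy is -9.2 kcal/mol in electronic energy and -22.4 kcal/mol in free energy. One molecule ends as two, so vibration has turned into free motion: the entropy term alone comes to -11.7 kcal/mol; the remaining -1.5 kcal/mol of the correction comes from zero-point energy and thermal enthalpy. Whatever the class, over 8,144 computed steps in which one molecule becomes two, the largest with 24 non-hydrogen atoms, the middle one of the corrections is -15.1 kcal/mol; four in five stay between -17.1 kcal/mol and -13.3 kcal/mol; where no class is known, take 15.1 kcal/mol off the electronic reaction energy and keep a margin of 2.0 kcal/mol. The margin is too narrow for some kinds of splitting, though, which take off about 18 kcal/mol. -13.4 kcal/mol is the median correction of 172 counted steps of this one class; four in five of them lie from -14.3 kcal/mol to -13.1 kcal/mol; this step lies inside that range. On a further step of the class the estimate of the reaction energy in free energy is its electronic reaction energy less 13.4 kcal/mol, give or take 0.9 kcal/mol, as far as that range reaches from the median; the margins told here describe the correction's spread, not the reaction energy's accuracy. On this step the coarser rule gives -24.3 kcal/mol against -22.4 kcal/mol computed: 1.9 kcal/mol apart, inside the coarser rule's margin of 2.0 kcal/mol. By the class's median, -9.2 kcal/mol less 13.4 kcal/mol, the estimate for this step is -22.6 kcal/mol: a gap of 0.2 kcal/mol to the computed -22.4 kcal/mol, inside the class's margin of 0.9 kcal/mol; of the two the class's rule lands nearer.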